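Look at the groups in `CC1(C)[CH:2]=[CH:9][CH:5]=[CH:6]1.CNC(=O)[CH:1]=[CH2:4]>>CNC(=O)[C@H:1]1[C@H:6]2C(C)(C)[C@H:2]([CH:9]=[CH:5]2)[CH2:4]1`. C1 carries the methylcarbamoyl group, C4 is a methylene end, and C2 and C6 both sit next to the ring carbon with its two methyl groups. C9 and C5 carry hydrogen alone. Reading across the arrow, you see that C2-C4 forms and C6-C1 forms. C2-C9, C5-C6 and C4-C1 each drop to a single bond, and C9-C5 rises to a double bond. The step drawn here, read from left to right, is a Diels-Alder reaction. At this transition state the reacting atoms form a ring of six atoms, and its shape is exo, with the amide carbonyl group s-cis to the reacting C4-C1 double bond.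

What do you want to know about it? How high is the saddle point above the two molecules? Does that height depend on the kind of energy you quote? And does it move when you change the level on the same geometries?

Before any number, one convention: unless the sentence names something else, read every energy as electronic energy at ωB97M-V/def2-TZVP on geometries from B3LYP-D3(BJ)/def2-SVP in the gas phase and every barrier as measured from the separated molecules. Our starting point is a barrier that comes to 21.1 kcal/mol in electronic energy above the separated molecules at ωB97M-V/def2-TZVP//B3LYP-D3(BJ)/def2-SVP in the gas phase.

Now walk through the kinds of energy. What about zero-point energy? Here you have a barrier that comes to 22.9 kcal/mol in electronic energy with zero-point energy above the separated molecules at ωB97M-V/def2-TZVP//B3LYP-D3(BJ)/def2-SVP in the gas phase. And enthalpy? You read a barrier that comes to 22.0 kcal/mol in enthalpy above the separated molecules at ωB97M-V/def2-TZVP//B3LYP-D3(BJ)/def2-SVP in the gas phase. What does free energy do, with every vibration kept harmonic? Now you are looking at a barrier that comes to 36.1 kcal/mol in free energy (harmonic, 1 atm) above the separated molecules at ωB97M-V/def2-TZVP//B3LYP-D3(BJ)/def2-SVP in the gas phase.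

The treatment of low modes after Grimme gives each vibration an entropy between that of a harmonic oscillator and that of a free rotor, the softer the vibration the closer to the rotor, with zero-point energy and enthalpy staying harmonic. With that treatment you read a barrier that comes to 36.5 kcal/mol in free energy (low modes after Grimme, 1 atm) above the separated molecules at ωB97M-V/def2-TZVP//B3LYP-D3(BJ)/def2-SVP in the gas phase.

And the standard state? Change it, and the harmonic route brings you to a barrier that comes to 34.2 kcal/mol in free energy (harmonic, 1 M) above the separated molecules at ωB97M-V/def2-TZVP//B3LYP-D3(BJ)/def2-SVP in the gas phase. The route after Grimme brings you to a barrier that comes to 34.6 kcal/mol in free energy (low modes after Grimme, 1 M) above the separated molecules at ωB97M-V/def2-TZVP//B3LYP-D3(BJ)/def2-SVP in the gas phase.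

Now hold the geometries fixed and change the level. What does each one give? The barrier in electronic energy above the separated molecules in the gas phase, always with the saddle point and the minima on both sides as optimised at B3LYP-D3(BJ)/def2-SVP, comes to 14.4 kcal/mol at B3LYP-D3(BJ)/def2-SVP, 20.8 kcal/mol at M06-2X/def2-TZVP, 15.8 kcal/mol at PBE0-D3(BJ)/def2-TZVP, 21.7 kcal/mol at ωB97X-D/6-311+G(d,p) and 21.1 kcal/mol at ωB97M-V/def2-TZVP.

How far does each stand from the level of the geometries? Take the shifts one by one: going from B3LYP-D3(BJ)/def2-SVP to M06-2X/def2-TZVP//B3LYP-D3(BJ)/def2-SVP, in electronic energy in the gas phase, raises the barrier, counted from the separated molecules, by 6.4 kcal/mol. Next, going from B3LYP-D3(BJ)/def2-SVP to PBE0-D3(BJ)/def2-TZVP//B3LYP-D3(BJ)/def2-SVP, in electronic energy in the gas phase, raises the barrier, counted from the separated molecules, by 1.4 kcal/mol. Then, going from B3LYP-D3(BJ)/def2-SVP to ωB97X-D/6-311+G(d,p)//B3LYP-D3(BJ)/def2-SVP, in electronic energy in the gas phase, raises the barrier, counted from the separated molecules, by 7.3 kcal/mol.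

Where does the step lead? The path ends with a -19.7 kcal/mol reaction energy in electronic energy between the minima at the two ends of the path at B3LYP-D3(BJ)/def2-SVP in the gas phase. It also has a -24.1 kcal/mol reaction energy in electronic energy between the minima at the two ends of the path at ωB97M-V/def2-TZVP//B3LYP-D3(BJ)/def2-SVP in the gas phase.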